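`COc1ccccc1[S@@:5]([CH2:2][CH:3]=[CH2:8])=[O:1]`

C8-O1 has to form and C2-S5 has to break in this reaction: `COc1ccccc1[S@@:5]([CH2:2][CH:3]=[CH2:8])=[O:1]>>COc1ccccc1[S:5][O:1][CH2:8][CH:3]=[CH2:2]`. As drawn, from left to right, this step is a [2,3]-sigmatropic rearrangement of an allylic sulfoxide or selenoxide (the Mislow-Evans type). The reactant is an allyl aryl sulfoxide. Its sulfur, S5, carries the oxygen O1, the methylene carbon C2 of the allyl chain, and a benzene ring with a methoxy group ortho to the sulfur. S5 is drawn as a stereocentre, with three different groups and its lone pair around it. Along the chain, C2 is joined to C3, a carbon with one hydrogen, and C3 is double-bonded to the terminal methylene carbon C8. The product is an allyl sulfenate ester, with O1 between S5 and C8. Its sulfur carries two substituents, the aryl ring and O1, and has no stereo mark. C8-C3 drops to a single bond. C3-C2 rises to a double bond, with C2 as the terminal methylene carbon. S5-O1 drops to a single bond. At the saddle point, the reacting atoms S5, O1, C8, C3 and C2 form a ring of five atoms. Barriers are heights above the reactant at its lowest located minimum; no structure was relaxed in a solvent model: each such model acts on the gas-phase geometries as they are; all barriers rest on electronic energies from B3LYP-D3(BJ)/def2-SVP. The barrier of this step is 12.4 kcal/mol in the gas phase, 13.7 kcal/mol in a conductor-like polarizable continuum model of toluene; that makes a shift of +1.3 kcal/mol. In the class as counted, 157 steps, the median of the shifts is +1.5 kcal/mol, and +1.0 kcal/mol to +1.8 kcal/mol is the span of eight in ten; this step, itself counted, lies within that span. Where a further step of this class comes in, add 1.5 kcal/mol to the value in the gas phase, and the result estimates that step's barrier in the conductor-like model of toluene, the margin being 0.5 kcal/mol, the span's greatest distance from the median; the margin tells how well the one medium's barrier can stand in for the other's, nothing on the continuum model's accuracy. Taking this step as the case, 12.4 kcal/mol plus 1.5 kcal/mol is 13.9 kcal/mol; in the conductor-like model of toluene the calculation finds 13.7 kcal/mol, a distance of 0.2 kcal/mol, inside the margin; the barrier in the gas phase, left as it is, lies 1.3 kcal/mol from the value computed in the conductor-like model of toluene. This step's gas-phase barrier is better taken from ωB97M-V/def2-TZVP, which on the same geometries gives 24.5 kcal/mol.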